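Which groups sit on the reacting atoms? Read them off the reaction as drawn, `CC(=O)c1ccc(-[c:4]2[n:6][n:9][n:1](C)[n:7]2)o1>>CC(=O)c1ccc([C:4]#[N+:7][N-:1]C)o1.[N:6]#[N:9]`: a methyl group stands on N1, and C4 carries a furan ring, bonded through a ring carbon next to the furan oxygen. The other carbon next to that oxygen bears an acetyl group. As drawn, from left to right, this step is a loss of dinitrogen from a 2-substituted tetrazole to a nitrile imine.

What do you have on the left? One molecule, `CC(=O)c1ccc(-[c:4]2[n:6][n:9][n:1](C)[n:7]2)o1`. Its tetrazole ring has five members. Going round it, you meet C4, N6, N9, N1 and N7, and then C4 again. And on the right? You have two molecules. One is dinitrogen, `[N:6]#[N:9]`, made of N6 and N9. The other is the nitrile imine, `C[N-:1][N+:7]#[C:4]c1ccc(C(C)=O)o1`, with an open chain that runs C4, N7, N1.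

Which bonds are gone? Two bonds break: C4-N6 and N1-N9. With those two gone, the ring is open, and N6 and N9 are a molecule of their own. Which bonds are new? You will find no new pair of bonded atoms, because every bond on the right joins atoms that were already joined in the ring. What you do find is a change in the drawing: N6-N9 is a triple bond on the right, and C4-N7 is a triple bond too. The left side carries no formal charges. On the right, N7 has a positive formal charge and N1 a negative one.

In this class one molecule becomes two; the two reaction energies told here are taken between the separate, relaxed molecules of the two sides, as the product side's energy less the reactant side's; geometries, harmonic frequencies and energies are all computed at B3LYP-D3(BJ)/def2-SVP in the gas phase; 298.15 K, every species an ideal gas at 1 atm. This step's reaction energy: 24.8 kcal/mol in electronic energy, 7.9 kcal/mol in free energy; the correction is -16.9 kcal/mol. -13.5 kcal/mol is the entropy term by itself: splitting one molecule into two trades vibration for translation and rotation; the rest of the correction, -3.4 kcal/mol, is zero-point energy and thermal enthalpy. Taking every class together, over 8,144 computed steps in which one molecule becomes two, none larger than 24 non-hydrogen atoms, -15.1 kcal/mol is the median correction, and from -17.1 kcal/mol to -13.3 kcal/mol lie four in five; where no class is known, take 15.1 kcal/mol off the electronic reaction energy and keep a margin of 2.0 kcal/mol. That margin comes from the steps counted, most of which lose a small molecule, and does not hold for every class: many steps that split a molecule take off about 18 kcal/mol. -16.5 kcal/mol is the median correction of 274 counted steps of this one class; four in five of them lie from -17.2 kcal/mol to -15.7 kcal/mol; the step told here stands inside that range. On a further step of the class the estimate of the reaction energy in free energy is its electronic reaction energy less 16.5 kcal/mol, give or take 0.8 kcal/mol, as far as that range reaches from the median; what the margin covers is the correction's spread, not the error of a reaction energy. For this step the count of molecules alone leads to 9.7 kcal/mol, the calculation to 7.9 kcal/mol: a gap of 1.8 kcal/mol, inside the count's margin of 2.0 kcal/mol. With the class's median instead, 24.8 kcal/mol less 16.5 kcal/mol makes 8.3 kcal/mol, 0.4 kcal/mol away from the computed 7.9 kcal/mol, inside the class's margin of 0.8 kcal/mol; the nearer estimate is the class's.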